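How much does the barrier of this step depend on the level of theory I choose?

Good question, and we can take it one level at a time, beginning with the drawing: `Clc1cccc([C@@H:9]2[CH:4]=[CH:8][CH2:1][CH:3]=[CH:5]2)c1>>Clc1cccc(-[c:9]2[cH:4][cH:8][cH:1][cH:3][cH:5]2)c1.[H][H]`. Look at the atoms that carry the two named hydrogens. C9 bears H9 and also the aryl ring, and that aryl ring holds the chlorine, so no reacting atom carries the chlorine directly. C9 has two ring neighbours, C4 and C5, and each of these is doubly bonded onward, C4 to C8 and C5 to C3. C8 and C3 both lead to C1, a methylene carbon that bears H1 and one further hydrogen. That closes a six-membered ring. Two bonds must break, H9-C9 and C1-H1, and one new bond forms, H9-H1. The ring comes out as a benzene ring attached to the chlorinated one.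

The step drawn here, read from left to right, is a loss of dihydrogen from a cyclohexa-1,4-diene to an arene.

The saddle point and the minima on both sides were optimised at B3LYP-D3(BJ)/def2-SVP, and every other level here is a single point on those geometries. So two questions are open. How high is the saddle point at the geometry's own level, and what do the other levels give on those same structures?

Unless something else is named, an energy here is an electronic energy at B3LYP-D3(BJ)/def2-SVP in the gas phase, and a barrier is counted from the reactant at its lowest located minimum. For this step the calculation finds a barrier of 45.3 kcal/mol in electronic energy above the reactant at its lowest located minimum at B3LYP-D3(BJ)/def2-SVP in the gas phase. The overall change comes to a -5.1 kcal/mol reaction energy in electronic energy between the separate, relaxed molecules of the two sides at B3LYP-D3(BJ)/def2-SVP in the gas phase.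

Now change the basis set alone and keep the functional. On the same geometries the step has a barrier of 45.6 kcal/mol in electronic energy above the reactant at its lowest located minimum at B3LYP-D3(BJ)/def2-TZVP//B3LYP-D3(BJ)/def2-SVP in the gas phase. Its overall change is a -6.9 kcal/mol reaction energy in electronic energy between the separate, relaxed molecules of the two sides at B3LYP-D3(BJ)/def2-TZVP//B3LYP-D3(BJ)/def2-SVP in the gas phase. Going from B3LYP-D3(BJ)/def2-SVP to B3LYP-D3(BJ)/def2-TZVP//B3LYP-D3(BJ)/def2-SVP, in electronic energy in the gas phase, moves the barrier, counted from the reactant at its lowest located minimum, by 0.3 kcal/mol, which counts as about the same.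

The next level keeps the basis set of the geometry's own level and changes the functional. What does the saddle point come to there? On those geometries the step has a barrier of 50.3 kcal/mol in electronic energy above the reactant at its lowest located minimum at ωB97X-D/def2-SVP//B3LYP-D3(BJ)/def2-SVP in the gas phase. For the overall change it has a 0.1 kcal/mol reaction energy in electronic energy between the separate, relaxed molecules of the two sides at ωB97X-D/def2-SVP//B3LYP-D3(BJ)/def2-SVP in the gas phase. Going from B3LYP-D3(BJ)/def2-SVP to ωB97X-D/def2-SVP//B3LYP-D3(BJ)/def2-SVP, in electronic energy in the gas phase, raises the barrier, counted from the reactant at its lowest located minimum, by 5.0 kcal/mol.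

The remaining level changes functional and basis set at once. Here the calculation arrives at a barrier of 49.5 kcal/mol in electronic energy above the reactant at its lowest located minimum at M06-2X/6-311+G(d,p)//B3LYP-D3(BJ)/def2-SVP in the gas phase. The overall change stands at a -2.4 kcal/mol reaction energy in electronic energy between the separate, relaxed molecules of the two sides at M06-2X/6-311+G(d,p)//B3LYP-D3(BJ)/def2-SVP in the gas phase. Going from B3LYP-D3(BJ)/def2-SVP to M06-2X/6-311+G(d,p)//B3LYP-D3(BJ)/def2-SVP, in electronic energy in the gas phase, raises the barrier, counted from the reactant at its lowest located minimum, by 4.2 kcal/mol.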